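Notes to self on one step, `CN[C:3](=[O:2])[CH2:6]O>>CN[C-:3]=[O+:2][CH2:6]O`. Reading the reactant `CN[C:3](=[O:2])[CH2:6]O` as drawn: C3 is the amide carbon. It carries the methylamino nitrogen, the doubly bonded O2, and the methylene carbon C6. C6 in turn bears the hydroxyl group. In the product `CN[C-:3]=[O+:2][CH2:6]O` the methylene carbon with its hydroxyl sits on O2. C3 keeps only the nitrogen and O2 and is drawn with a formal negative charge, O2 with a formal positive one.

What has to happen, then: O2-C6 forms and C3-C6 breaks. The hydroxymethyl group moves from carbon to the neighbouring oxygen. At the saddle point the reacting atoms C3, O2 and C6 form a ring of three atoms.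

The saddle point and the minima on both sides were optimised at B3LYP-D3(BJ)/def2-SVP; every other level here is a single point on those structures. Convention for the energies: barriers are counted from the minimum at the reactant end of the path; unless something else is named they are given in electronic energy, in the gas phase, at B3LYP-D3(BJ)/def2-SVP.

Questions to keep in mind. How high is the barrier for this shift? What does the dispersion term do to it? What does going to each of the other levels do to it? How does the product minimum stand against the reactant minimum?

Shifts come ahead of the barriers. On the dispersion term, at B3LYP-D3(BJ)/def2-SVP, in electronic energy, the D3(BJ) dispersion term moves the barrier, counted from the minimum at the reactant end of the path, by 0.5 kcal/mol, which counts as about the same. Next level: set against B3LYP-D3(BJ)/def2-SVP, M06-2X/def2-TZVP//B3LYP-D3(BJ)/def2-SVP moves the barrier, counted from the minimum at the reactant end of the path, by 0.5 kcal/mol, which counts as about the same, both in electronic energy in the gas phase. And then, set against B3LYP-D3(BJ)/def2-SVP, ωB97M-V/def2-TZVP//B3LYP-D3(BJ)/def2-SVP lowers the barrier, counted from the minimum at the reactant end of the path, by 1.3 kcal/mol, both in electronic energy in the gas phase.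

Now the barriers, same order of levels: keeping the structures of the saddle point and of the minima on both sides as B3LYP-D3(BJ)/def2-SVP gave them, the barrier in electronic energy above the minimum at the reactant end of the path in the gas phase is 96.6 kcal/mol at B3LYP-D3(BJ)/def2-SVP, 96.0 kcal/mol at B3LYP/def2-SVP, 97.1 kcal/mol at M06-2X/def2-TZVP and 95.3 kcal/mol at ωB97M-V/def2-TZVP.

Reaction energies, kept apart from the barriers. At the geometry's own level the calculation finds a reaction energy in electronic energy between the minima at the two ends of the path at B3LYP-D3(BJ)/def2-SVP in the gas phase that comes to 45.9 kcal/mol. With the dispersion term left out there is a reaction energy in electronic energy between the minima at the two ends of the path at B3LYP/def2-SVP//B3LYP-D3(BJ)/def2-SVP in the gas phase that comes to 45.2 kcal/mol. The next single points yield a reaction energy in electronic energy between the minima at the two ends of the path at M06-2X/def2-TZVP//B3LYP-D3(BJ)/def2-SVP in the gas phase that comes to 43.0 kcal/mol. The remaining level has a reaction energy in electronic energy between the minima at the two ends of the path at ωB97M-V/def2-TZVP//B3LYP-D3(BJ)/def2-SVP in the gas phase that comes to 43.3 kcal/mol.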